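The ring of five reacting atoms in `[CH:1]#[N+:3][O-:9].COC[C:5](C(C)(C)C)=[S:6]>>COC[C@:5]1(C(C)(C)C)[O:9][N:3]=[CH:1][S:6]1` takes C1, N3 and O9 from one partner and C5 and S6 from the other. The step drawn here, read from left to right, is a 1,3-dipolar cycloaddition of a nitrile oxide to a thiocarbonyl group. One partner, `[CH:1]#[N+:3][O-:9]`, is a chain of three heavy atoms: C1 carries one hydrogen and is drawn with a triple bond to N3, N3 bears a formal positive charge, and O9, at the far end of the chain, bears a formal negative charge. The other partner, `COC[C:5](=[S:6])C(C)(C)C`, has its reacting atoms in the double bond between C5 and S6. C5 also carries a methoxymethyl group and a tert-butyl group, and neither group is drawn with a bond that changes. The ends of the chain meet the ends of the double bond: C1 goes to S6, and O9 goes to C5. Two bonds form, C1-S6 and O9-C5. The ring drawn in `COC[C@:5]1(C(C)(C)C)[O:9][N:3]=[CH:1][S:6]1` runs from C5 through O9, N3, C1 and S6 and back to C5, and it has five members. As drawn, N3 and O9 carry no formal charge in that ring. C1-N3 is drawn double there, against triple in the chain, and S6-C5 drops to a single bond. C5 now bears four different substituents: O9, S6 and the two carbon groups.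

The distances and energies along the path come from the calculation. Here the level is B3LYP-D3(BJ)/def2-SVP in the gas phase, energies are told in electronic energy and a barrier is measured from the complex of the two partners, save where something else is named. The bond orders are of Wiberg's kind, in the IAO basis. The pairs of atoms to watch are C1 with S6 and O9 with C5. In the calculation, the point at 1% of the stretch of the path in which the bonds change has an electronic energy at B3LYP-D3(BJ)/def2-SVP in the gas phase of 3.1 kcal/mol above the complex of the two partners, with 2.84 Å for C1-S6 (bond order 0.06), 2.64 Å for O9-C5 (0.06). Where does the transition state lie? The transition state lies at 30% of the stretch of the path in which the bonds change. How high does it stand? The calculation gives a barrier of 6.6 kcal/mol above the complex of the two partners, in electronic energy at B3LYP-D3(BJ)/def2-SVP in the gas phase, and beside it stands a barrier of 8.9 kcal/mol above the complex of the two partners, in electronic energy at ωB97M-V/def2-TZVP//B3LYP-D3(BJ)/def2-SVP in the gas phase. How far have the two forming bonds come at that saddle point? Early or late is judged here by the bond orders: on average the two forming bonds have come 23% of their way at the transition state (early under 40%, late over 60%), which makes it early; the place on the way, in per cent of the stretch, is a second measure. The path runs in one stage.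

Beyond the saddle point the atoms to look at are again C1, S6, O9 and C5. On the computed path, the point at 75% of the stretch of the path in which the bonds change has an electronic energy at B3LYP-D3(BJ)/def2-SVP in the gas phase of 13.7 kcal/mol below the complex of the two partners, with 1.91 Å for C1-S6 (bond order 0.90), 1.94 Å for O9-C5 (0.62). At 75% of that stretch the path is not yet at its end: the energy there lies 21.0 kcal/mol above the minimum at the product end of the path. The computed step has a reaction energy of -34.7 kcal/mol between the minima at the two ends of the path, in electronic energy at B3LYP-D3(BJ)/def2-SVP in the gas phase.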